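`C[C:3](C)=[S+:7][O-:9].C[C:1]#[C:8]c1ccccc1Cl`

C3 carries two methyl groups and a double bond to S7. S7 has the formal positive charge and bears O9, the atom with the formal negative charge. Across from them stands an alkyne: C1 carries a methyl group, and C8 carries a phenyl ring with a chlorine in the ortho position. The reaction as drawn is `C[C:3](C)=[S+:7][O-:9].C[C:1]#[C:8]c1ccccc1Cl>>C[C:3]1(C)[S:7][O:9][C:1](C)=[C:8]1c1ccccc1Cl`. As drawn, from left to right, this step is a 1,3-dipolar cycloaddition of a sulfine (a thiocarbonyl oxide) to an alkyne.

Which bonds change? Two bonds form, C3-C8 and O9-C1, and a five-membered ring closes. C3-S7 drops to a single bond, and C8-C1 drops to a double bond.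

How high should the climb be? The forecaster thought the frontier orbitals of the sulfine would suit an alkyne poorly. It reasoned that the stiff alkyne would resist bending its carbons out of line. The forecaster expected the substituted ends C3 and C8 to hinder each other. It also expected the ortho chlorine to twist the aryl ring and cost some conjugation.

How far down should the product lie? The forecaster reasoned that two strong new single bonds should outweigh the loss of a weak carbon-sulfur pi bond and one alkyne pi bond. It expected a smaller gain than for classic dipoles, with a weak sulfur-oxygen single bond left in the product ring and a twisted aryl alkene.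

Now the climb itself. Barriers are counted from the separated molecules; unless something else is named they are given in electronic energy, in the gas phase, at ωB97M-V/def2-TZVP//B3LYP-D3(BJ)/def2-SVP. The saddle point presents a 21.7 kcal/mol barrier in electronic energy above the separated molecules at ωB97M-V/def2-TZVP//B3LYP-D3(BJ)/def2-SVP in the gas phase. The blind forecast of 30.0 kcal/mol for the barrier in electronic energy above the separated molecules at ωB97M-V/def2-TZVP//B3LYP-D3(BJ)/def2-SVP in the gas phase came out 8.3 kcal/mol too high.

What happens to that number when the kind of energy changes? Zero-point energy is the vibrational energy a molecule keeps even in its lowest state. Next comes a 22.8 kcal/mol barrier in electronic energy with zero-point energy above the separated molecules at ωB97M-V/def2-TZVP//B3LYP-D3(BJ)/def2-SVP in the gas phase. Enthalpy brings a 22.1 kcal/mol barrier in enthalpy above the separated molecules at ωB97M-V/def2-TZVP//B3LYP-D3(BJ)/def2-SVP in the gas phase. The step of the path into free energy arrives at a 37.5 kcal/mol barrier in free energy (harmonic, 1 atm) above the separated molecules at ωB97M-V/def2-TZVP//B3LYP-D3(BJ)/def2-SVP in the gas phase. With the low modes treated apart, the calculation reaches a 37.6 kcal/mol barrier in free energy (low modes after Grimme, 1 atm) above the separated molecules at ωB97M-V/def2-TZVP//B3LYP-D3(BJ)/def2-SVP in the gas phase. On the other standard state the figures are a 35.6 kcal/mol barrier in free energy (harmonic, 1 M) above the separated molecules at ωB97M-V/def2-TZVP//B3LYP-D3(BJ)/def2-SVP in the gas phase and a 35.7 kcal/mol barrier in free energy (low modes after Grimme, 1 M) above the separated molecules at ωB97M-V/def2-TZVP//B3LYP-D3(BJ)/def2-SVP in the gas phase.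

What do other levels make of the same geometries? The barrier in electronic energy above the separated molecules in the gas phase, always with the saddle point and the minima on both sides as optimised at B3LYP-D3(BJ)/def2-SVP, comes to 10.9 kcal/mol at B3LYP-D3(BJ)/def2-SVP, 11.3 kcal/mol at B3LYP-D3(BJ)/6-31G(d), 10.8 kcal/mol at PBE0-D3(BJ)/def2-SVP, 19.3 kcal/mol at PBE0-D3(BJ)/def2-TZVP and 21.7 kcal/mol at ωB97M-V/def2-TZVP. Against the geometry's own level, in electronic energy in the gas phase, the change from B3LYP-D3(BJ)/def2-SVP to B3LYP-D3(BJ)/6-31G(d)//B3LYP-D3(BJ)/def2-SVP moves the barrier, counted from the separated molecules, by 0.4 kcal/mol, which counts as about the same. In the second comparison, in electronic energy in the gas phase, the change from B3LYP-D3(BJ)/def2-SVP to PBE0-D3(BJ)/def2-SVP//B3LYP-D3(BJ)/def2-SVP moves the barrier, counted from the separated molecules, by 0.1 kcal/mol, which counts as about the same. In the third, in electronic energy in the gas phase, the change from B3LYP-D3(BJ)/def2-SVP to PBE0-D3(BJ)/def2-TZVP//B3LYP-D3(BJ)/def2-SVP raises the barrier, counted from the separated molecules, by 8.5 kcal/mol.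

Where does the step lead? The path has a reaction energy in electronic energy between the minima at the two ends of the path at B3LYP-D3(BJ)/def2-SVP in the gas phase that comes to -45.3 kcal/mol. The step shows a reaction energy in electronic energy between the minima at the two ends of the path at ωB97M-V/def2-TZVP//B3LYP-D3(BJ)/def2-SVP in the gas phase that comes to -39.3 kcal/mol. The calculation adds a reaction energy in electronic energy between the separate, relaxed molecules of the two sides at ωB97M-V/def2-TZVP//B3LYP-D3(BJ)/def2-SVP in the gas phase that comes to -47.9 kcal/mol. The blind forecast of -30.0 kcal/mol for the reaction energy in electronic energy between the separate, relaxed molecules of the two sides at ωB97M-V/def2-TZVP//B3LYP-D3(BJ)/def2-SVP in the gas phase came out 17.9 kcal/mol too high.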